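As drawn, the dipole `[CH:8]#[N+:7][NH-:5]` is a chain of three atoms, C8, N7 and N5, with one hydrogen on the carbon end C8 and one on the nitrogen end N5. Its partner `[CH2:1]=[CH:6]O[Si](C)(C)C` is an alkene whose carbon C6 bears a trimethylsilyloxy group, while C1 is an unsubstituted methylene end. In the product `C[Si](C)(C)O[C@H:6]1[CH:8]=[N:7][NH:5][CH2:1]1` the bond C8-C6 forms and the bond N5-C1 forms. The oxygen-bearing carbon thus ends up next to the former dipole carbon.

The forecaster reasoned that both new bonds would form in a single concerted step. It thought that the oxygen on C6 would support positive character developing there as C8 approaches, and it reasoned that this would ease the climb relative to a plain alkene. The forecaster judged the unsubstituted dipole to be very reactive, so a low barrier was expected. For the energy of the step, the forecaster argued that two pi bonds would be traded for two sigma bonds. It expected in addition that the charge separation of the dipole would be relieved, and it concluded that the step should be strongly downhill.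

Before any energy is quoted, the convention: the level is ωB97M-V/def2-TZVP//B3LYP-D3(BJ)/def2-SVP in the gas phase and the energies are given in electronic energy, unless something else is named; a barrier is counted from the separated molecules. For the saddle point, whose reacting atoms form a ring of five, the calculation gives a barrier of 11.0 kcal/mol in electronic energy above the separated molecules at ωB97M-V/def2-TZVP//B3LYP-D3(BJ)/def2-SVP in the gas phase. On this quantity, the blind forecast of 11.0 kcal/mol for the barrier in electronic energy above the separated molecules at ωB97M-V/def2-TZVP//B3LYP-D3(BJ)/def2-SVP in the gas phase is exactly the calculated value and counts as a hit. The energy of the whole step comes out as a reaction energy of -64.7 kcal/mol in electronic energy between the separate, relaxed molecules of the two sides at ωB97M-V/def2-TZVP//B3LYP-D3(BJ)/def2-SVP in the gas phase. The blind forecast of -52.0 kcal/mol for the reaction energy in electronic energy between the separate, relaxed molecules of the two sides at ωB97M-V/def2-TZVP//B3LYP-D3(BJ)/def2-SVP in the gas phase lies 12.7 kcal/mol over the calculated value.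

The same saddle point carries other numbers once the kind of energy is changed. With vibrations included, going from electronic energy to electronic energy with zero-point energy at B3LYP-D3(BJ)/def2-SVP in the gas phase raises the barrier, counted from the separated molecules, by 1.6 kcal/mol. For the thermal correction, going from electronic energy to enthalpy at B3LYP-D3(BJ)/def2-SVP in the gas phase moves the barrier, counted from the separated molecules, by 0.7 kcal/mol, which counts as about the same. The free energy of activation is the difference in free energy between the transition state and the starting molecules. It is the quantity that enters a rate constant. In the harmonic treatment one obtains a barrier of 24.7 kcal/mol in free energy (harmonic, 1 atm) above the separated molecules at ωB97M-V/def2-TZVP//B3LYP-D3(BJ)/def2-SVP in the gas phase. Treating the low modes differently, going from electronic energy to free energy (low modes after Grimme, 1 atm) at B3LYP-D3(BJ)/def2-SVP in the gas phase raises the barrier, counted from the separated molecules, by 14.0 kcal/mol. With the standard state changed as well, the result is a barrier of 23.2 kcal/mol in free energy (low modes after Grimme, 1 M) above the separated molecules at ωB97M-V/def2-TZVP//B3LYP-D3(BJ)/def2-SVP in the gas phase.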